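Problem as set: take the rearrangement `[H]/N=[CH:5]/[C:4](=N/[H])[C:2](C)=[C:8](N)N>>[H]/N=[CH:5]/[C:8](N)(N)[C:2](C)=[C:4]=N`, in which the iminomethyl carbon C5 changes its partner within one molecule. How high is the barrier, and what are the C8-C5 and C4-C5 distances at the transition state? On the convention: the level is B3LYP-D3/TZVP in the gas phase and the energies are given in electronic energy, unless something else is named; a barrier is counted from the reactant as the data set optimised it on its own. The energies are the RGD1 data set's own, at B3LYP-D3/TZVP; the set assigned the saddle point to this reaction with a trained classifier and reports no path followed from it at a DFT level; bond orders and charges are ours, at B3LYP-D3(BJ)/def2-SVP on the data set's geometries.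

Solution, reading the structures. In the reactant, C5 is bonded to C4. C4 carries its own imine nitrogen and is bonded to C2. C2 holds a methyl group and is double-bonded to C8, which bears two amino groups. In the product, C5 sits on C8, which now has four single bonds. C4 has become the middle atom of a cumulated unit between C2 and nitrogen. So the bookkeeping is: C8-C5 forms, C4-C5 breaks, C4-C2 rises to a double bond and C8-C2 drops to a single bond. The reacting atoms C5, C4, C2 and C8 make a ring of four atoms at the transition state. It is a shift of a carbon group from one terminus of a three-carbon unit to the other.

What would one guess from the structures alone? The forecaster pictured a bridged transition state in which C5 would be partly bound to both termini at once. The forecaster reasoned that the amino groups would push electrons toward C5 while the imine nitrogen on C4 would help release it. The forecaster thought that this push-pull pattern should ease the cost of the reorganisation. The forecaster argued that a four-membered arrangement, the loss of a carbon-carbon single bond and an unfavourable product should still keep the barrier high. For the geometry it expected a fairly symmetric saddle point, with the breaking bond expected to be stretched a little less than the forming one.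

Now the geometry question. The calculation gives 2.13 Å for C8-C5 and 1.95 Å for C4-C5 at the transition state. On the forming bond, the forecast of 2.25 Å for C8-C5 came out 0.12 Å too long, which counts as a hit. On the breaking bond, the forecast of 2.10 Å for C4-C5 came out 0.15 Å too long, which counts as a hit.

Next, how much bonding is there at those distances? A note on terms: by bond order is meant the Wiberg bond order in the IAO basis, by charge the IAO charge, at B3LYP-D3(BJ)/def2-SVP on the data set's geometries. The calculation gives a bond order of 0.34 for C8-C5 at the transition state and a bond order of 0.43 for C4-C5. The two bonds of the backbone show a bond order of 1.60 for C4-C2 and a bond order of 1.01 for C8-C2. On how far each of the two main bonds has come: C8-C5 has made 36% of its change in bond order, and C4-C5 has made 57% of its change in bond order. For the position overall, the saddle point is central.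

Is there any sign of charge separation? The calculation puts C5 with a charge of -0.11 e at the transition state, next to C4 with a charge of 0.18 e and C8 with a charge of 0.31 e.

Finally the energies. The calculation gives a 71.4 kcal/mol barrier in electronic energy at B3LYP-D3/TZVP in the gas phase (above the reactant as the data set optimised it on its own). On the height: the blind forecast of 42.0 kcal/mol for the barrier in electronic energy at B3LYP-D3/TZVP in the gas phase (above the reactant as the data set optimised it on its own) came out 29.4 kcal/mol too low. Between the two sides the calculation finds a reaction energy of 24.3 kcal/mol in electronic energy at B3LYP-D3/TZVP in the gas phase (between the molecules of the two sides, each as the data set optimised it on its own). For the way back that leaves a reverse barrier of 47.1 kcal/mol in electronic energy at B3LYP-D3/TZVP in the gas phase (above the product as the data set optimised it on its own).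

The answer: a barrier of 71.4 kcal/mol in electronic energy at B3LYP-D3/TZVP in the gas phase (above the reactant as the data set optimised it on its own); C8-C5 at 2.13 Å and C4-C5 at 1.95 Å at the transition state.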